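In `N#Cc1ccc([N:9]=[N+:2]=[N-:1])cc1.C[C:7](C=O)=[CH2:4]>>C[C@@:7]1(C=O)[N:9](c2ccc(C#N)cc2)[N:2]=[N:1][CH2:4]1` two bonds have to be made, N9-C7 and N1-C4, and the drawing breaks none outright: C7-C4 drops to a single bond and N9-N2 drops to a single bond. N2-N1 is drawn double on both sides. The three nitrogens stand in a row, N9, N2, N1, with a positive formal charge on N2 and a negative one on N1, and the product carries no formal charges. N9 bears the benzene ring with the cyano group. C4 is a methylene end, and C7 bears the methyl group and the aldehyde group. The new ring of the product has five atoms: C7, N9, N2, N1 and C4.

The step drawn here, read from left to right, is a 1,3-dipolar cycloaddition of an azide to an alkene.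

What structure stands between the two sides? The saddle point and the minima on both sides were optimised at B3LYP-D3(BJ)/def2-SVP. At the saddle point the reacting atoms form a ring of five atoms, and the carbonyl group on C7 is s-trans, with its oxygen on the side of its bond to C7 away from the double bond C7-C4. Every other level in this account is a single point on those geometries.

How high is the barrier at the level of the geometry? Unless the sentence names something else, read every energy as electronic energy at B3LYP-D3(BJ)/def2-SVP in the gas phase and every barrier as measured from the separated molecules. For the saddle point as optimised, the calculation finds a barrier of 10.8 kcal/mol in electronic energy above the separated molecules at B3LYP-D3(BJ)/def2-SVP in the gas phase.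

What do the single points give for this saddle point? The first of them brings a barrier of 17.6 kcal/mol in electronic energy above the separated molecules at B3LYP/6-31G(d)//B3LYP-D3(BJ)/def2-SVP in the gas phase. The next, on the same basis set, comes to a barrier of 9.0 kcal/mol in electronic energy above the separated molecules at B3LYP-D3(BJ)/6-31G(d)//B3LYP-D3(BJ)/def2-SVP in the gas phase. Third in line stands a barrier of 10.5 kcal/mol in electronic energy above the separated molecules at PBE0-D3(BJ)/def2-SVP//B3LYP-D3(BJ)/def2-SVP in the gas phase. The fourth yields a barrier of 15.0 kcal/mol in electronic energy above the separated molecules at ωB97X-D/def2-SVP//B3LYP-D3(BJ)/def2-SVP in the gas phase. The series closes with a barrier of 19.4 kcal/mol in electronic energy above the separated molecules at ωB97X-D/def2-TZVP//B3LYP-D3(BJ)/def2-SVP in the gas phase.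

What energy separates the two sides of the drawn reaction? The level of the geometry has a reaction energy that comes to -23.3 kcal/mol in electronic energy between the separate, relaxed molecules of the two sides at B3LYP-D3(BJ)/def2-SVP in the gas phase. The single points open with a reaction energy that comes to -16.3 kcal/mol in electronic energy between the separate, relaxed molecules of the two sides at B3LYP/6-31G(d)//B3LYP-D3(BJ)/def2-SVP in the gas phase, then a reaction energy that comes to -25.0 kcal/mol in electronic energy between the separate, relaxed molecules of the two sides at B3LYP-D3(BJ)/6-31G(d)//B3LYP-D3(BJ)/def2-SVP in the gas phase. Next come a reaction energy that comes to -31.1 kcal/mol in electronic energy between the separate, relaxed molecules of the two sides at PBE0-D3(BJ)/def2-SVP//B3LYP-D3(BJ)/def2-SVP in the gas phase and a reaction energy that comes to -30.6 kcal/mol in electronic energy between the separate, relaxed molecules of the two sides at ωB97X-D/def2-SVP//B3LYP-D3(BJ)/def2-SVP in the gas phase. The series closes with a reaction energy that comes to -23.9 kcal/mol in electronic energy between the separate, relaxed molecules of the two sides at ωB97X-D/def2-TZVP//B3LYP-D3(BJ)/def2-SVP in the gas phase.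

How far does each barrier stand from the one at the level of the geometry? Taking the levels in the same order, set against B3LYP-D3(BJ)/def2-SVP, B3LYP/6-31G(d)//B3LYP-D3(BJ)/def2-SVP raises the barrier, counted from the separated molecules, by 6.8 kcal/mol; both barriers are in electronic energy in the gas phase. Next, set against B3LYP-D3(BJ)/def2-SVP, B3LYP-D3(BJ)/6-31G(d)//B3LYP-D3(BJ)/def2-SVP lowers the barrier, counted from the separated molecules, by 1.8 kcal/mol; both barriers are in electronic energy in the gas phase. For the third, set against B3LYP-D3(BJ)/def2-SVP, PBE0-D3(BJ)/def2-SVP//B3LYP-D3(BJ)/def2-SVP moves the barrier, counted from the separated molecules, by 0.3 kcal/mol: the two values count as about the same; both barriers are in electronic energy in the gas phase. For the fourth, set against B3LYP-D3(BJ)/def2-SVP, ωB97X-D/def2-SVP//B3LYP-D3(BJ)/def2-SVP raises the barrier, counted from the separated molecules, by 4.2 kcal/mol; both barriers are in electronic energy in the gas phase. Finally, set against B3LYP-D3(BJ)/def2-SVP, ωB97X-D/def2-TZVP//B3LYP-D3(BJ)/def2-SVP raises the barrier, counted from the separated molecules, by 8.6 kcal/mol; both barriers are in electronic energy in the gas phase.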